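Let us stand at the reactant end of the path and simply read the drawing, `C[C-:1](C)[N+:7]([C:6](N)=O)=[CH2:2]`. N7 carries the formal positive charge and has three neighbours: the methylene carbon C2, drawn with a double bond to it; the carbonyl carbon C6 of the amide group; and C1, which bears two methyl groups and the formal negative charge. In the product, `C[C:1](C)([C:6](N)=O)[N:7]=[CH2:2]`, the amide group has moved. C6 now sits on C1, which has become a carbon with four substituents, and N7 keeps only C1 and C2 as neighbours, with both formal charges gone.

So the bookkeeping is short. C1-C6 forms. C6-N7 breaks. C1 and N7 are bonded throughout, so the migrating C6 closes a ring of three atoms with them at the transition state, while C2 stays outside that ring.

What do we want to know as we walk along? Where on the path does the transition state lie? How high is it? How do the two bonds to C6 stand at the points we visit, and does the whole shift happen in one go?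

Two conventions go on the board, and then we read anything we like. For the bonding, by bond order is meant the Wiberg bond order in the IAO basis, by charge the IAO charge. For the energies, unless something else is named, an energy here is an electronic energy at B3LYP-D3(BJ)/def2-SVP in the gas phase, and a barrier is counted from the minimum at the reactant end of the path.

Now we step onto the path and keep our eyes on C6 and its two partners, C1 and N7. In the calculation, 25% into the stretch of the path in which the bonds change, the electronic energy at B3LYP-D3(BJ)/def2-SVP in the gas phase stands at 28.9 kcal/mol above the minimum at the reactant end of the path; C1-C6 is 2.05 Å long (bond order 0.24), C6-N7 is 1.52 Å long (0.79).

The next thing to look for is the top. As computed, the transition state comes at 37% of the stretch of the path in which the bonds change, and judged by how far the bond changes have come, the transition state is early. The path's own summit gives a barrier in electronic energy above the minimum at the reactant end of the path at B3LYP-D3(BJ)/def2-SVP in the gas phase that comes to 30.7 kcal/mol. On the same geometries the second method yields a barrier in electronic energy above the minimum at the reactant end of the path at ωB97M-V/def2-TZVP//B3LYP-D3(BJ)/def2-SVP in the gas phase that comes to 30.0 kcal/mol.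

How do the two bonds to C6 compare at that summit? The bond orders say that at the transition state, C6-N7 is less advanced than C1-C6. We can also mark where each bond passes the midpoint of its own change: C1-C6 reaches half of its change at 43% of the stretch of the path in which the bonds change, and C6-N7 reaches half of its change at 54% of that stretch.

Is there any pause on the way, a place where the amide group rests between its two partners? For the course as a whole, along the path the bonds change in one stage.

What remains is the product end of the path. There we look once again at the same triangle, asking where C6 has settled relative to C1 and N7, and where the energy stands relative to our starting minimum. The calculation finds that 98% into the stretch of the path in which the bonds change, the electronic energy at B3LYP-D3(BJ)/def2-SVP in the gas phase stands at 9.4 kcal/mol below the minimum at the reactant end of the path; C1-C6 is 1.62 Å long (bond order 0.85), C6-N7 is 2.08 Å long (0.06).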